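Which bonds must be made and broken in `COC/[N:1]=[CH:7]/[N:9](C)[C:4](C)=O>>COC[N:1](/[CH:7]=[N:9]/C)[C:4](C)=O`? C4-N1 forms and C4-N9 breaks. The step drawn here, read from left to right, is a 1,3-shift of an acyl group between the two nitrogens of an amidine. What is the reactant? It is an amidine whose central carbon, C7, carries a hydrogen and stands between the two nitrogens. N1 has its double bond to C7 and carries a methoxymethyl group, attached through that group's methylene carbon. N9 is joined to C7 by a single bond and carries a methyl group and an acetyl group. C4 is the carbonyl carbon of that acetyl group, and it bears an oxygen and a methyl group of its own. And the product? You have an amidine again, with the acetyl group on N1, which now has three neighbours: the methylene carbon, C4 and C7. N9 has two neighbours, its methyl carbon and C7. What happens to the bonds at C7? C7-N1 drops to a single bond, and N9-C7 rises to a double bond. Every structure stays as optimised in the gas phase; a solvent model changes the energy alone; barriers are heights above the reactant at its lowest located minimum; the barriers told here are electronic energies, all at B3LYP-D3(BJ)/def2-SVP. This step has a barrier of 38.9 kcal/mol in the gas phase and one of 37.2 kcal/mol in a conductor-like polarizable continuum model of acetonitrile; the shift with the change of medium is -1.7 kcal/mol. Looking at all 86 counted steps of this class, the median of the shifts is -2.1 kcal/mol, and -3.8 kcal/mol to -0.8 kcal/mol is the span of eight in ten; this step belongs to those counted and lies within that span. For a further step that belongs to this class, take 2.1 kcal/mol off its barrier in the gas phase to estimate the one in the conductor-like model of acetonitrile, in most cases within 1.7 kcal/mol, the farthest that the span runs from its median; such a margin leaves the continuum model's own error aside; more than half of the median shift is margin here (1.7 kcal/mol of 2.1 kcal/mol): the direction carries to a further step, the size much less so. Carried out on this step, the rule gives 38.9 kcal/mol less 2.1 kcal/mol, that is 36.8 kcal/mol; in the conductor-like model of acetonitrile the calculation finds 37.2 kcal/mol, and that leaves 0.4 kcal/mol, inside the margin; the barrier in the gas phase, left as it is, lies 1.7 kcal/mol from the value computed in the conductor-like model of acetonitrile.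

How often such an estimate holds was counted on some computed cases of the class; for further cases it may hold less often.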